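`Br[C:6]#[N+:7][O-:1].CC(=O)/[CH:3]=[CH:4]/Cl>>CC(=O)[C@H:3]1[O:1][N:7]=[C:6](Br)[C@@H:4]1Cl`

`Br[C:6]#[N+:7][O-:1].CC(=O)/[CH:3]=[CH:4]/C(C)C>>CC(=O)[C@H:3]1[O:1][N:7]=[C:6](Br)[C@@H:4]1C(C)C`

Read from left to right, both reactions drawn here are of one class: each is a 1,3-dipolar cycloaddition of a nitrile oxide to an alkene.

The two drawings differ in one place, the group on C4: the chloro member carries a chlorine atom there, and the isopropyl member carries an isopropyl group. Everything else is shared. The nitrile oxide in both reactions is the same molecule, a chain of C6, N7 and O1 with a bromine atom on C6, a triple bond C6-N7, a positive charge on N7 and a negative charge on O1. The alkene in both has a double bond C4-C3 with an acetyl group on C3, and the group on C4 stands trans to that acetyl group across the double bond. Two bonds form, C6-C4 and O1-C3. No bond breaks outright in the drawing: C4-C3 drops to a single bond, and C6-N7 goes from triple to double. The changed group therefore sits directly on an atom that gains a bond, and the acetyl-bearing C3 is its neighbour. Each product is a five-membered ring of C3, O1, N7, C6 and C4, with the bromine atom on C6 and with C3 and C4 as stereocentres.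

A gap is called only where it is larger than 1.0 kcal/mol; for either member a barrier is the height above the separated molecules; the geometries come from the gas phase for both media; all barriers here are electronic energies from one level, B3LYP-D3(BJ)/def2-SVP.

The barriers in the gas phase are 4.2 kcal/mol for the chloro member and 2.1 kcal/mol for the isopropyl member; between the two lies a gap of 2.1 kcal/mol, the isopropyl member being the lower.

The chloro member's barrier stands at 6.4 kcal/mol and the isopropyl member's at 4.2 kcal/mol in a conductor-like polarizable continuum model of acetonitrile: the two lie 2.2 kcal/mol apart, and the isopropyl member has the lower barrier.

The change from the gas phase to the conductor-like model of acetonitrile moves the chloro member's barrier by +2.2 kcal/mol and the isopropyl member's by +2.1 kcal/mol: the gap (the isopropyl member's barrier less the chloro member's) goes from -2.1 kcal/mol to -2.2 kcal/mol and so moves by 0.1 kcal/mol.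

For the 781 pairs counted in this class, which 884 reactions make up, by size, the median move is 1.6 kcal/mol for a barrier and 0.3 kcal/mol for a gap, and eight gaps of ten move by 0.7 kcal/mol or less; where the gap is called in the gas phase, in 445 pairs, the order holds in the conductor-like model of acetonitrile in 388, turns in 1 and is too close to call in 56; the count takes in this pair too.

Turning to a further pair of the class, the estimate of the gap in the conductor-like model of acetonitrile is the gap in the gas phase, to within 0.7 kcal/mol in eight cases of ten; a single barrier is another matter: its median move, 1.6 kcal/mol, is at least twice the gap's, 0.3 kcal/mol; these numbers are on the change of medium alone, not on how true the continuum model is.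

Worked on this pair: a move of 0.1 kcal/mol, within the allowance of 0.7 kcal/mol; the isopropyl member has the lower barrier in the gas phase and in the conductor-like model of acetonitrile alike: the order holds.

How often such an estimate holds was counted on some computed cases of the class; for further cases it may hold less often.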